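In `C/[C:1]([C:4](=[O:5])[O:2]N)=[CH:3]\N>>C[C:1](=[C:4]=[O:5])[C@@H:3](N)[O:2]N`, the alkene carbon C1 of the reactant bears a methyl group and the carbonyl carbon C4, while its partner across the double bond, C3, bears an amino group and one hydrogen, and that amino group is drawn cis to the methyl group. C4 holds the carbonyl oxygen O5 and the single-bonded oxygen O2, and O2 carries a second amino group. A carbon-oxygen bond forms, a carbon-oxygen bond breaks, a carbon-carbon single bond becomes a double bond and a carbon-carbon double bond becomes a single bond: this step and the other members of its class, steps that start from one molecule, taken from two public data sets and computed anew, share this pattern of bonds. The class takes in which changing bonds share an atom and leaves out all else in a structure; in size the members go up to 10 non-hydrogen atoms. The reactant is an open-chain unsaturated ester in which nitrogen stands on the ester oxygen. In the step, C3-O2 forms and C4-O2 breaks. C1-C3 drops to a single bond, and C4-C1 rises to a double bond. At the saddle point, four of the five labelled atoms form a ring, and the remaining labelled atom lies outside it. The product is a ketene: a chain of two double bonds runs from C1 through C4 to O5, with the methyl group on C1. C3 is now a saturated stereocentre, and it bears the new bond to O2 besides its hydrogen, its amino group and the single bond to C1. On geometries from B3LYP-D3(BJ)/def2-SVP throughout: electronic energies in the gas phase, with barriers from the minimum at the reactant end of the path. The barrier of this step: 58.3 kcal/mol at M06-2X/def2-TZVP; 55.2 kcal/mol at ωB97M-V/def2-TZVP; the move, -3.1 kcal/mol. Over 302 steps of the class, computed alike, that change has a median of -3.6 kcal/mol; its middle eight tenths run from -4.7 kcal/mol to -2.9 kcal/mol: this step lies inside that span. For a next step computed alike expect the barrier at ωB97M-V/def2-TZVP within 1.1 kcal/mol of its barrier at M06-2X/def2-TZVP plus the class's median: in the class itself that held for eight of ten or more of the steps. Taken as it is, this step's barrier at M06-2X/def2-TZVP misses the one at ωB97M-V/def2-TZVP by 3.1 kcal/mol; the sum with the median, 54.7 kcal/mol, is 0.5 kcal/mol off, within the allowance. This step is itself among the 302 steps counted.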